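Start with the groups that sit on the reacting atoms in this reaction: `[CH2:4]=[N+:1]=[N-:2].Clc1ccc(C[C:6]#[CH:7])cc1>>Clc1ccc(C[C:6]2=[CH:7][CH2:4][N:1]=[N:2]2)cc1`. What do you see on the left-hand molecule? C4 carries two hydrogens and is bonded to N1, and N1 stands between C4 and the terminal N2. What about the alkyne? C7 is its end carbon and carries one hydrogen, while C6 carries a methylene group, which in turn carries a para-chlorophenyl ring.

As drawn, from left to right, this step is a 1,3-dipolar cycloaddition of a diazo compound to an alkyne.

Which bonds must change? Two bonds form, C4-C7 and N2-C6. C4-N1 drops to a single bond, and C7-C6 goes from a triple bond to a double bond. In the product you can count a five-membered ring of C4, N1, N2, C6 and C7. At the saddle point, the reacting atoms form a ring of five atoms.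

That saddle point and the minima on both sides were optimised at B3LYP-D3(BJ)/def2-SVP, and every other level here is a single point on those structures. So two questions are open. How high is the barrier, and how far does that number differ from level to level? For the energies, the level is B3LYP-D3(BJ)/def2-SVP in the gas phase, the energies are given in electronic energy and a barrier is counted from the separated molecules, unless something else is named.

Take the shifts first. What does the next level do? Set against B3LYP-D3(BJ)/def2-SVP, B3LYP/6-31G(d)//B3LYP-D3(BJ)/def2-SVP raises the barrier, counted from the separated molecules, by 2.9 kcal/mol; both barriers are in electronic energy in the gas phase. And the remaining level? Set against B3LYP-D3(BJ)/def2-SVP, M06-2X/def2-TZVP//B3LYP-D3(BJ)/def2-SVP raises the barrier, counted from the separated molecules, by 4.6 kcal/mol; both barriers are in electronic energy in the gas phase.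

Now you can ask for the barriers themselves. Level after level on the same structures (the saddle point and the minima on both sides, from B3LYP-D3(BJ)/def2-SVP), the barrier in electronic energy above the separated molecules in the gas phase reads 13.2 kcal/mol at B3LYP-D3(BJ)/def2-SVP, 16.1 kcal/mol at B3LYP/6-31G(d) and 17.8 kcal/mol at M06-2X/def2-TZVP.

What about the energy between the two ends of the step? Start with a reaction energy of -56.4 kcal/mol at B3LYP-D3(BJ)/def2-SVP in the gas phase, in electronic energy, between the separate, relaxed molecules of the two sides. Next in line stands a reaction energy of -55.8 kcal/mol at B3LYP/6-31G(d)//B3LYP-D3(BJ)/def2-SVP in the gas phase, in electronic energy, between the separate, relaxed molecules of the two sides. The third entry is a reaction energy of -54.0 kcal/mol at M06-2X/def2-TZVP//B3LYP-D3(BJ)/def2-SVP in the gas phase, in electronic energy, between the separate, relaxed molecules of the two sides.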